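`C[C:2]#[N+:7][O-:3].C[C:6](F)=[CH2:5]`

Five reacting atoms make up the ring in which the bonds change at the saddle point: C2, N7, O3, C5 and C6, all labelled in the reaction as drawn, `C[C:2]#[N+:7][O-:3].C[C:6](F)=[CH2:5]>>C[C:2]1=[N:7][O:3][CH2:5][C@@:6]1(C)F`. The step drawn here, read from left to right, is a 1,3-dipolar cycloaddition of a nitrile oxide to an alkene.

The nitrile oxide `C[C:2]#[N+:7][O-:3]` is a chain of three atoms with a methyl group on its carbon end. C2 carries that methyl group and is drawn with a triple bond to N7. N7 carries a formal positive charge, and O3, joined to N7 by a single bond, carries a formal negative charge. The alkene `[CH2:5]=[C:6](C)F` has two different ends, joined by a double bond. C6 carries a methyl group and a fluorine atom and no hydrogen, while C5 is a methylene end with two hydrogens.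

Two bonds form, and they join the ends of the chain to the ends of the alkene. C2-C6 forms between the carbon end of the chain and the carbon bearing fluorine. O3-C5 forms between the oxygen and the methylene end. C2-N7 drops to a double bond. C6-C5 drops to a single bond. N7-O3 is drawn as a single bond on both sides of the arrow. The fluorine atom and both methyl groups stay on the carbons that carry them.

The product `C[C:2]1=[N:7][O:3][CH2:5][C@@:6]1(C)F` holds a new five-membered ring, with no formal charges left on N7 or O3. C6 is now a stereocentre bearing methyl and fluorine as well as its two ring neighbours.

In this class two molecules meet at the saddle point; level, geometries and harmonic frequencies: B3LYP-D3(BJ)/def2-SVP; ideal gases, 298.15 K, 1 atm each; barriers count from the separated molecules. From electronic to Gibbs free energy a barrier adds three changes: zero-point energy, thermal enthalpy, and entropy times minus the temperature. The barrier goes from 15.2 kcal/mol in electronic energy to 27.7 kcal/mol in free energy: by +12.5 kcal/mol. The entropy term alone comes to +12.4 kcal/mol: at the saddle point two molecules move as one unit, and free motion has turned into vibration. 1,460 reactions of the class are counted: their median correction is +13.2 kcal/mol, and four of five run from +11.6 kcal/mol to +14.5 kcal/mol; here it lies inside that range. What to try on a further reaction of the class: add 13.2 kcal/mol, allow a margin of 1.6 kcal/mol; at least four cases in five stayed inside that. This reaction's own sum, 28.4 kcal/mol, misses the computed 27.7 kcal/mol by 0.7 kcal/mol: inside the margin.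

How often such an estimate holds was counted on some computed cases of the class; for further cases it may hold less often.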